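One group is different, and that is where I start. One reactant carries a trimethylsilyl group, the other an isobutyl group. I write both down: `C[Si](C)(C)/[CH:6]=[CH:8]/[CH2:9][B:3](Cl)Cl` for the trimethylsilyl member, `CC(C)C/[CH:6]=[CH:8]/[CH2:9][B:3](Cl)Cl` for the isobutyl member. The rest is identical: a double bond C8-C6, a methylene carbon C9 next to it, and on C9 a boron B3 with two chlorine atoms.

Now the step as drawn, for the trimethylsilyl member: `C[Si](C)(C)/[CH:6]=[CH:8]/[CH2:9][B:3](Cl)Cl>>C[Si](C)(C)[C@H:6]([CH:8]=[CH2:9])[B:3](Cl)Cl`. I read it atom by atom, and the isobutyl member is drawn the same way. Boron leaves C9 and lands on C6. B3-C6 forms. B3-C9 breaks. C9-C8 rises to a double bond. C8-C6 drops to a single bond.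

Where does the group sit? On C6, the atom that takes up boron. The change is directly on a reacting atom. I have three questions. What does this do to the barrier? What does it do to each bond at the transition state? Where does the step end? I take them in that order.

The barrier needs energies. Here the level is ωB97M-V/def2-TZVP//B3LYP-D3(BJ)/def2-SVP in the gas phase, energies are told in electronic energy and a barrier is measured from the reactant at its lowest located minimum, save where something else is named. Now the swap of the group itself. Going from the trimethylsilyl member to the isobutyl member raises the barrier in electronic energy above the reactant at its lowest located minimum at ωB97M-V/def2-TZVP//B3LYP-D3(BJ)/def2-SVP in the gas phase by 2.5 kcal/mol, from 19.0 kcal/mol to 21.5 kcal/mol.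

Next I look at each transition state. Bond orders are Wiberg bond orders in the IAO basis and charges are IAO charges, at B3LYP-D3(BJ)/def2-SVP. The group stands on C6. The bond I ask about now is B3-C6. How far has it come? The share of its change in bond order that B3-C6 has made at the transition state of the trimethylsilyl member, 58%, is smaller than that at the transition state of the isobutyl member, 66%.

Then the breaking bond B3-C9, and the charges on its two atoms. The two members are about the same in the share of its change in bond order that B3-C9 has made, the charge on B3 and the charge on C9, all at the transition state. I note that as a finding and move on.

Which bond is further along within each member? B3-C6 is further along than B3-C9 at the transition state of the trimethylsilyl member. At the transition state of the isobutyl member, B3-C9 is less advanced than B3-C6.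

I return to the atom that carries the group. What charge sits on it? The charge on C6 at the transition state of the isobutyl member, -0.18 e, is more positive than that at the transition state of the trimethylsilyl member, -0.47 e.

Where on the path does the saddle point lie? The transition state is central in both members.

Now the end of the step. The products are `[CH2:9]=[CH:8][C@H:6]([B:3](Cl)Cl)[Si](C)(C)C` and `[CH2:9]=[CH:8][C@@H:6](CC(C)C)[B:3](Cl)Cl`: boron and the group share C6, and C9-C8 is the terminal double bond. The reaction energy in electronic energy between the reactant and the product, each at its lowest located minimum at ωB97M-V/def2-TZVP//B3LYP-D3(BJ)/def2-SVP in the gas phase for the isobutyl member, 2.8 kcal/mol, is higher than that for the trimethylsilyl member, -4.9 kcal/mol.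

I finish by going back to the barriers, this time with the energies from the geometry optimisation. The barrier in electronic energy above the reactant at its lowest located minimum at B3LYP-D3(BJ)/def2-SVP in the gas phase for the trimethylsilyl member, 21.2 kcal/mol, is lower than that for the isobutyl member, 24.5 kcal/mol.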